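What happens when this ketene meets this aldehyde, and how high is the barrier of that step?

Look at the groups on the reacting atoms in `C[C:4](F)=[C:9]=O.CC(C)[CH:3]=[O:5]>>CC(C)[C@@H:3]1[C@:4](C)(F)[C:9](=O)[O:5]1`: C4 carries a methyl group and a fluorine atom, and C3 carries an isopropyl group and one hydrogen. The step drawn here, read from left to right, is a [2+2] cycloaddition of a ketene with a carbonyl compound to a beta-lactone.

Take the two molecules one at a time. In the ketene `C[C:4](F)=[C:9]=O`, C9 stands between C4 and the carbonyl oxygen, with a double bond to each. C9 bears no hydrogen and no other group. The aldehyde `CC(C)[CH:3]=[O:5]` holds its double bond between C3 and O5, and the branching carbon of the isopropyl group stands directly on C3. Neither molecule has a ring or a formal charge.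

Four atoms take part, two from each molecule: C4 and C9 from the ketene, C3 and O5 from the aldehyde. Two bonds form between the molecules. C4-C3 forms, joining the carbon that bears the fluorine to the aldehyde carbon. C9-O5 forms, joining the ketene's carbonyl carbon to the aldehyde oxygen. Within the molecules, C4-C9 drops to a single bond and C3-O5 drops to a single bond. The carbonyl oxygen on C9 keeps its double bond on both sides of the arrow.

The product `CC(C)[C@H:3]1[O:5][C:9](=O)[C@@:4]1(C)F` holds a new four-membered ring of C3, C4, C9 and O5. C3 and C4 now each bear four different groups, and the drawing fixes the configuration at both.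

Gas phase, electronic energies, barriers from the separated molecules; the geometries come from B3LYP-D3(BJ)/def2-SVP. Between B3LYP-D3(BJ)/def2-SVP and ωB97M-V/def2-TZVP this step's barrier moves by +5.8 kcal/mol: from 12.3 kcal/mol to 18.1 kcal/mol. The class's own record, 357 steps computed alike: a median move of +4.8 kcal/mol, eight of ten from +3.5 kcal/mol to +6.6 kcal/mol: this step lies inside that span. The barrier at B3LYP-D3(BJ)/def2-SVP with the class's median added came within 1.8 kcal/mol of the barrier at ωB97M-V/def2-TZVP in eight of ten or more of these steps: allow for as much on a next step of the class. On this step itself 12.3 kcal/mol with the median added gives 17.1 kcal/mol, 1.0 kcal/mol from the 18.1 kcal/mol at ωB97M-V/def2-TZVP: within that allowance.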